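`CC[C:5]1=[C:3](Cl)[CH2:4][O:2][C:7](=O)[CH2:6]1>>CC[C:5]([C:3](Cl)=[CH2:4])=[CH2:6].O=[C:7]=[O:2]`

`O=[C:7]1[CH2:6][C:5](c2cccc(Cl)c2)=[C:3](Cl)[CH2:4][O:2]1>>O=[C:7]=[O:2].Clc1cccc([C:5](=[CH2:6])[C:3](Cl)=[CH2:4])c1`

The pair shown is made of two reactions of a single class: from left to right as drawn, a retro-hetero-Diels-Alder loss of carbon dioxide from a 3,6-dihydro-2-pyranone to a diene each time.

The single change between the two structures lies on C5: the ethyl member bears an ethyl group there, joined through its methylene carbon, and the 3-chlorophenyl member bears a 3-chlorophenyl group, joined through a carbon of its benzene ring. On the left-hand side of each reaction stands one molecule built on a six-membered ring. On the right-hand side stand two molecules: carbon dioxide, which holds C7 and O2, and a diene, whose open chain runs through C6, C5, C3 and C4. For both members, two bonds of the left-hand side are gone on the right-hand side: C6-C7 and C4-O2. C6-C5, C3-C4 and O2-C7 are drawn single on the left-hand side and double on the right-hand side. C5-C3 is drawn double on the left-hand side and single on the right-hand side. The changed group stands directly on C5 on both sides, and C5 is an atom whose bonds change, as an end of C6-C5 and of C5-C3. C5 is bonded to C6, an end of the broken C6-C7, and stands two bonds from C4, an end of the broken C4-O2. On the right-hand side, C5 is an inner carbon of the diene, between C6 and C3.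

The structures of reactants and products were optimised once, at B3LYP-D3(BJ)/def2-SVP, and their harmonic frequencies come from that level too; either member's reaction energy is a difference between the separate, relaxed molecules of the two sides: right-hand side less left-hand side; lower means further towards the negative; at 1.0 kcal/mol or less apart, two reaction energies are too close to call; the four reaction energies are computed at B3LYP-D3(BJ)/def2-SVP for the gas phase; in the free energies the temperature is 298.15 K and each molecule is an ideal gas at 1 atm; where one molecule becomes two, vibration is traded for the free motion of a further molecule, and the entropy so gained puts the reaction energy in free energy below the electronic one.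

The reaction energies in electronic energy are 4.2 kcal/mol (the ethyl member) and 3.0 kcal/mol (the 3-chlorophenyl member); the difference comes to 1.2 kcal/mol, and the lower value belongs to the 3-chlorophenyl member.

Taken in free energy, the reaction energy is -9.3 kcal/mol in the ethyl member's case and -11.7 kcal/mol in the 3-chlorophenyl member's: a difference of 2.4 kcal/mol, and the 3-chlorophenyl member lies lower.

On paper, the 3-chlorophenyl member's reaction forwards and the ethyl member's backwards add up to an exchange, whose energy is the 3-chlorophenyl member's reaction energy less the ethyl member's.

The shifts from electronic energy to free energy are -13.5 kcal/mol (the ethyl member) and -14.7 kcal/mol (the 3-chlorophenyl member): the difference goes from -1.2 kcal/mol to -2.4 kcal/mol, a change of 1.2 kcal/mol.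

Within the class (300 counted pairs from 247 reactions), a pair's difference changes by a median of 0.5 kcal/mol, against 14.4 kcal/mol for a reaction energy alone, both as sizes; in eight pairs out of ten the change is 1.2 kcal/mol or less; a lower member is named in electronic energy in 215 pairs; in free energy that member stays lower in 176, gives way in 1, and the call is too close in 38; that count includes this pair.

If a further pair from the class is to be judged, the difference in free energy can be put equal to the one in electronic energy, a rule that is off by 1.2 kcal/mol or less eight times out of ten; in 176 of the 215 ranked pairs the lower member stays the same; one reaction energy alone shifts by 14.4 kcal/mol in the median, at least double the 0.5 kcal/mol of a difference; the counts compare one setting with the other and give no verdict on the harmonic treatment.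

Held against that rule, this pair's difference changes by 1.2 kcal/mol, within the rule's 1.2 kcal/mol; and the 3-chlorophenyl member keeps the lower reaction energy from electronic energy to free energy.

How often such an estimate holds was counted on some computed cases of the class; for further cases it may hold less often.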